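The forecaster's first thought on seeing `O[C@H]1C[C@@H:3]([OH:7])C1` was that the two hydrogens on one carbinol unit would leave as a pair. Let us put that on the board. C3 carries H3 and the oxygen O7, and O7 carries H7. On the product side we draw `[H][H]` and the ketone `[O:7]=[C:3]1CC(O)C1`. That means H7-H3 forms, C3-H3 breaks, O7-H7 breaks, and O7-C3 rises to a double bond. The reacting atoms C3, O7, H7 and H3 close a ring of four atoms at the transition state. The carbon skeleton as drawn is a ring of four carbons, with a second hydroxyl group on the carbon opposite C3.

What did the forecaster make of this? The forecaster reasoned that a four-centre loss of dihydrogen would be intrinsically costly, since the two hydrogens would have to approach each other while their bonds to the heavy atoms stretch. It reasoned that orbital overlap through so tight a ring should be poor. The carbon ring and the distant hydroxyl group were expected to matter only slightly. The forecaster thought that a trigonal C3 might take a small amount off the barrier. The remote hydroxyl group was thought to be too distant to take part. We should therefore expect, on its argument, a barrier typical for the direct dehydrogenation of an alcohol.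

On geometry, the forecaster judged that H3 would be the harder hydrogen to remove, and it reasoned that hydride character would have to develop on H3 for the new bond to H7. C3-H3 was therefore expected to be substantially stretched at the saddle point. H7-H3 was expected to be on its way but still long compared with free dihydrogen. As for the position of the saddle point, the forecaster argued that a weak product pair and a high barrier should push the geometry toward the product side, and it concluded that the transition state would be late.

Now we turn to the optimised structures, beginning with the bond on carbon. The starting geometry has C3-H3 measuring 1.11 Å at the reactant end of the path, and at the saddle point we find C3-H3 measuring 1.51 Å at the transition state. The forecast of 1.50 Å for C3-H3 came out 0.01 Å too short, which counts as a hit.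

Next on the board is the new bond between the two hydrogens. In the calculation it appears as H7-H3 measuring 1.02 Å, and it ends as H7-H3 measuring 0.76 Å at the product end of the path. For this distance, the blind forecast of 1.02 Å for H7-H3 at the transition state came out exactly right, which counts as a hit.

The third side of the ring is the hydroxyl bond, which goes from O7-H7 measuring 0.97 Å at the reactant end of the path to O7-H7 measuring 1.35 Å at the transition state. The saddle point itself carries a single imaginary frequency of 2223i cm-1. Which stretches make up that mode? H7-H3 makes up 44% of the stretching of the three forming and breaking bonds in the imaginary mode, and O7-H7 makes up 43% of the stretching of the three forming and breaking bonds in the imaginary mode.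

How high is the climb? A word on conventions before we write an energy down: the level is M06-2X/def2-TZVP//B3LYP-D3(BJ)/def2-SVP in the gas phase and the energies are given in electronic energy, unless something else is named; a barrier is counted from the minimum at the reactant end of the path. The computed path, of which we note that the path has a single stage, shows a 90.3 kcal/mol barrier in electronic energy above the minimum at the reactant end of the path at M06-2X/def2-TZVP//B3LYP-D3(BJ)/def2-SVP in the gas phase. The blind forecast of 80.0 kcal/mol for the barrier in electronic energy above the minimum at the reactant end of the path at M06-2X/def2-TZVP//B3LYP-D3(BJ)/def2-SVP in the gas phase came out 10.3 kcal/mol too low. Between the two ends of the path we have a 20.5 kcal/mol reaction energy in electronic energy between the minima at the two ends of the path at M06-2X/def2-TZVP//B3LYP-D3(BJ)/def2-SVP in the gas phase.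

What remains is where along the change the saddle point lies, and for that we need bond orders: by bond order is meant the Wiberg bond order in the IAO basis, by charge the IAO charge, at B3LYP-D3(BJ)/def2-SVP. Taking the bonds one at a time, H7-H3 has covered 27% of the way to its product bond order at the transition state. For the bond on carbon, C3-H3 has covered 62% of the way to its product bond order, and for the hydroxyl bond, O7-H7 has covered 76% of the way to its product bond order. On average the three forming and breaking bonds stand at 55% of their change in bond order. On the position of the saddle point, the blind forecast that the transition state would be late does not hold: the transition state is central.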